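How close can a forecast made from the bare structures come to the calculation for this step?

Begin with what the forecaster could see, and what it could not. It had the structures, the bonds that change, the level, the medium and the question being asked. Every number of the calculation stayed hidden from it. The reaction as drawn is `Fc1ccc([N:6]=[N+:5]=[N-:9])cc1.FC(F)(F)C[C:1]#[CH:4]>>Fc1ccc(-[n:6]2[n:5][n:9][cH:4][c:1]2CC(F)(F)F)cc1`. The step drawn here, read from left to right, is a 1,3-dipolar cycloaddition of an azide to an alkyne. Partner A is `[N-:9]=[N+:5]=[N:6]c1ccc(F)cc1`, which bears N5, N6 and N9, and partner B is `[CH:4]#[C:1]CC(F)(F)F`, which bears C1 and C4. In partner A, N6 carries the para-fluorophenyl ring, N5 is the central nitrogen and N9 is the terminal one. In partner B, C4 is the terminal carbon with its hydrogen, and C1 carries the trifluoroethyl group. The new bonds are N6-C1 and N9-C4. The drawn product holds a five-membered ring of three nitrogens and two carbons.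

Now follow the forecaster's thinking. The forecaster reasoned that the barrier would be the cost of bending the linear azide and distorting the linear alkyne, partly offset by overlap in the forming bonds. It expected the meeting of the two substituted ends to add to that cost. The forecaster reasoned that the terminal nitrogen and the terminal carbon would draw closer at the transition state than N6 and C1 would. It expected both distances to stay clear of final bond lengths and the fragments to be bent already. The forecaster concluded that the transition state would be central.

Now open the calculation, beginning with the shape of the path. The path has a single stage. Its saddle point has a single imaginary frequency of 419i cm-1. At the substituted end of the new ring, the optimised structure has N6-C1 at 2.24 Å at the transition state. The forecast of 2.28 Å for N6-C1 proved 0.04 Å too long, which counts as a hit. Across the ring, the same structure has N9-C4 at 2.10 Å. The forecast of 2.12 Å for N9-C4 proved 0.02 Å too long, which counts as a hit. For scale, the path finishes with N6-C1 at 1.37 Å at the product end of the path and N9-C4 at 1.36 Å.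

Energies come next, and one convention covers them: unless something else is named, barriers are counted from the complex of the two partners and given in enthalpy, in the gas phase, at PBE0-D3(BJ)/def2-TZVP//B3LYP-D3(BJ)/def2-SVP. On the cost side, the electronic distortion energy of partner B at B3LYP-D3(BJ)/def2-SVP in the gas phase, 8.2 kcal/mol, is smaller than that of partner A, 19.4 kcal/mol. Opposite that cost stands an electronic interaction energy of -14.1 kcal/mol between the two distorted partners at the transition state at B3LYP-D3(BJ)/def2-SVP in the gas phase. For the climb itself, the calculation gives a 20.1 kcal/mol barrier above the complex of the two partners, in enthalpy at PBE0-D3(BJ)/def2-TZVP//B3LYP-D3(BJ)/def2-SVP in the gas phase. The blind forecast of 25.0 kcal/mol for the barrier in enthalpy above the complex of the two partners at PBE0-D3(BJ)/def2-TZVP//B3LYP-D3(BJ)/def2-SVP in the gas phase proved 4.9 kcal/mol too high. Over the full path, the computed figure is a -66.1 kcal/mol reaction energy between the minima at the two ends of the path, in enthalpy at PBE0-D3(BJ)/def2-TZVP//B3LYP-D3(BJ)/def2-SVP in the gas phase.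

That leaves the look of the saddle point, and one more convention: the charges are IAO charges and the bond orders are of Wiberg's kind, in the IAO basis, at B3LYP-D3(BJ)/def2-SVP. How far have the bonds come by then? The two forming bonds appear as N6-C1 with a bond order of 0.25 at the transition state and N9-C4 with a bond order of 0.34. Among the bonds already in place stand N5-N9 with a bond order of 2.12 and C1-C4 with a bond order of 2.53. Measured against the whole path, N6-C1 stands at 20% of its change in bond order, and N9-C4 stands at 25% of its change in bond order. On average the two forming bonds stand at 22% of their change in bond order. The blind forecast that the transition state would be central does not hold: the transition state is early.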